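Reactant end of the path: two separate molecules, nothing joined yet. The step as drawn: `O=C(C(F)(F)F)[C:6]#[N+:3][S-:2].Fc1cccc([CH:5]=[O:1])c1>>O=C(C(F)(F)F)[C:6]1=[N:3][S:2][O:1][C@H:5]1c1cccc(F)c1`.

On the left stands `O=C([C:6]#[N+:3][S-:2])C(F)(F)F`. Its reacting chain runs from S2, with a formal minus charge, through N3, with a formal plus charge, to C6, and C6-N3 is drawn as a triple bond. C6 also carries a carbonyl carbon, and that carbonyl carbon bears a trifluoromethyl group. The other partner is `[O:1]=[CH:5]c1cccc(F)c1`, a benzene ring with a fluorine and an aldehyde group meta to each other. In that aldehyde group C5 is the carbon and O1 the oxygen, joined by a double bond, and C5 holds a hydrogen.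

On the right stands `O=C([C:6]1=[N:3][S:2][O:1][C@H:5]1c1cccc(F)c1)C(F)(F)F`, which contains a new five-membered ring. Walking round it gives C6, N3, S2, O1, C5 and back to C6. Reading the two sides against each other, two bonds form: C6-C5 and S2-O1. C5-O1 drops to a single bond. C6-N3 goes from a triple bond to a double bond, and N3 and S2 carry no formal charge on the right. C6 keeps its carbonyl side chain with the trifluoromethyl group, and C5 keeps its hydrogen and the fluorinated ring.

As drawn, from left to right, this step is a 1,3-dipolar cycloaddition of a nitrile sulfide to a carbonyl group.

This way round is one of two ways in which these two partners could add; calculation alone does not settle which way such partners take in an experiment.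

The setting, unless another is named: electronic energy, B3LYP-D3(BJ)/def2-SVP, the gas phase, with a barrier measured from the complex of the two partners. Charges are IAO charges and bond orders are Wiberg bond orders in the IAO basis.

The two distances to watch along the path are C6-C5 and S2-O1. Where do C6-C5 and S2-O1 stand at the height of the climb? At 50% of the stretch of the path in which the bonds change, the electronic energy at B3LYP-D3(BJ)/def2-SVP in the gas phase is 19.5 kcal/mol above the complex of the two partners, with C6-C5 at 1.96 Å (bond order 0.43), S2-O1 at 2.44 Å (0.27).

And the barrier for this step, how high is it? The calculation gives a 19.5 kcal/mol barrier at B3LYP-D3(BJ)/def2-SVP in the gas phase, in electronic energy, above the complex of the two partners. Right beside it stands a 19.2 kcal/mol barrier at ωB97M-V/def2-TZVP//B3LYP-D3(BJ)/def2-SVP in the gas phase, in electronic energy, above the complex of the two partners.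

Where on the path does the transition state lie? The transition state lies at 51% of the stretch of the path in which the bonds change. How far have the bond changes come there? Judged by how far the bond changes have come at the transition state, 40% on average (under 40% early, over 60% late), the transition state is central; the per cent of the stretch says where it lies on the way, which is another measure. The path has a single stage.

C6-C5 and S2-O1 are the bonds to read again, now on the far side of the barrier. At 99% of the stretch of the path in which the bonds change, the electronic energy at B3LYP-D3(BJ)/def2-SVP in the gas phase is 1.9 kcal/mol below the complex of the two partners, with C6-C5 at 1.56 Å (bond order 0.93), S2-O1 at 1.91 Å (0.77).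

From the point at 99% of that stretch the energy has 6.4 kcal/mol yet to fall to the minimum at the product end of the path. The step comes to a -8.3 kcal/mol reaction energy at B3LYP-D3(BJ)/def2-SVP in the gas phase, in electronic energy, between the minima at the two ends of the path. B3LYP-D3(BJ)/def2-SVP puts this step's reaction energy too high: on the same geometries ωB97M-V/def2-TZVP gives -25.4 kcal/mol.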